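Start with the reactant as drawn, `[CH2:2]=[CH:6][CH2:8][O:7][C:4](=[CH2:9])CC`. O7 links two pieces: on one side the carbon C4, which carries an ethyl group and a double bond to the methylene C9; on the other side the methylene C8, which leads on to C6 and its double bond to the terminal methylene C2. The allyl part bears nothing but hydrogen. To reach the product `[CH2:8]=[CH:6][CH2:2][CH2:9][C:4](=[O:7])CC`, C9-C2 forms and O7-C8 breaks. C4-O7 rises to a double bond, as does C8-C6. C9-C4 drops to a single bond, as does C6-C2. The six reacting atoms close a ring at the transition state, in a chair shape.

The forecaster reasoned that new bonding would set in while the old bond was still giving way, so the climb should stay below the cost of a plain bond cleavage. It thought that the ethyl group on C4 would steady the growing carbonyl group and should take something off the barrier of the unsubstituted parent. For the reaction energy, the forecaster argued that a carbonyl double bond should be worth more than the alkene double bond it replaces, so the ketone was expected to lie clearly below the ether.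

Now the energies need a convention: unless something else is named, an energy here is an electronic energy at ωB97M-V/def2-TZVP on geometries from B3LYP-D3(BJ)/def2-SVP in the gas phase, and a barrier is counted from the reactant at its lowest located minimum. For this saddle point the calculation finds a 32.5 kcal/mol barrier in electronic energy above the reactant at its lowest located minimum at ωB97M-V/def2-TZVP//B3LYP-D3(BJ)/def2-SVP in the gas phase. On the height of the climb, the blind forecast of 28.0 kcal/mol for the barrier in electronic energy above the reactant at its lowest located minimum at ωB97M-V/def2-TZVP//B3LYP-D3(BJ)/def2-SVP in the gas phase lies 4.5 kcal/mol under the calculated value. The blind forecast of -18.0 kcal/mol for the reaction energy in electronic energy between the separate, relaxed molecules of the two sides at ωB97M-V/def2-TZVP//B3LYP-D3(BJ)/def2-SVP in the gas phase lies 2.4 kcal/mol over the calculated value.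

The same saddle point can be quoted in other kinds of energy. With the vibrational ground level counted in, going from electronic energy to electronic energy with zero-point energy at B3LYP-D3(BJ)/def2-SVP in the gas phase lowers the barrier, counted from the reactant at its lowest located minimum, by 1.2 kcal/mol. One step on, going from electronic energy to enthalpy at B3LYP-D3(BJ)/def2-SVP in the gas phase lowers the barrier, counted from the reactant at its lowest located minimum, by 1.7 kcal/mol. The free energy of activation is the free energy gap between saddle point and reactant, the quantity that enters the rate through the exponential. Computed that way, the step has a 32.3 kcal/mol barrier in free energy (harmonic, 1 atm) above the reactant at its lowest located minimum at ωB97M-V/def2-TZVP//B3LYP-D3(BJ)/def2-SVP in the gas phase. With the softest vibrations handled differently, it comes out as a 32.1 kcal/mol barrier in free energy (low modes after Grimme, 1 atm) above the reactant at its lowest located minimum at ωB97M-V/def2-TZVP//B3LYP-D3(BJ)/def2-SVP in the gas phase. Changing the standard state leaves a 32.3 kcal/mol barrier in free energy (harmonic, 1 M) above the reactant at its lowest located minimum at ωB97M-V/def2-TZVP//B3LYP-D3(BJ)/def2-SVP in the gas phase.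

Last comes the choice of method on fixed geometries: keeping the structures of the saddle point and of the minima on both sides as B3LYP-D3(BJ)/def2-SVP gave them, the barrier in electronic energy above the reactant at its lowest located minimum in the gas phase is 27.7 kcal/mol at B3LYP-D3(BJ)/def2-SVP, 26.4 kcal/mol at B3LYP-D3(BJ)/def2-TZVP, 32.3 kcal/mol at M06-2X/6-311+G(d,p), 32.3 kcal/mol at M06-2X/6-31G(d) and 32.5 kcal/mol at ωB97M-V/def2-TZVP.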